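Which bonds have to be made and which given up, named by their atom labels, in the step `Cl[C:8]#[N+:9][O-:2].O=C(OCc1ccccc1)[CH:5]=[CH2:3]>>O=C(OCc1ccccc1)[C@H:5]1[O:2][N:9]=[C:8](Cl)[CH2:3]1`?

The step drawn here, read from left to right, is a 1,3-dipolar cycloaddition of a nitrile oxide to an alkene.

Two bonds have to be made. C8-C3 forms between the chlorine-bearing carbon of the nitrile oxide and the methylene end of the alkene, and O2-C5 forms between the oxygen of the nitrile oxide and the alkene carbon that bears the ester group. No pair of atoms bonded on the left is drawn apart on the right. C8-N9, a triple bond in the nitrile oxide, drops to a double bond, and C3-C5, the double bond of the alkene, drops to a single bond.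

On the left stand two molecules. One, `[O-:2][N+:9]#[C:8]Cl`, is a nitrile oxide with a chlorine atom on C8; it is drawn with a positive formal charge on N9 and a negative formal charge on O2. The other, `[CH2:3]=[CH:5]C(=O)OCc1ccccc1`, is benzyl acrylate, in which C5 is attached to the carbonyl carbon of the benzyl ester. C3 carries two hydrogens and C5 carries one.

On the right stands one molecule, `O=C(OCc1ccccc1)[C@@H:5]1[CH2:3][C:8](Cl)=[N:9][O:2]1`, with a five-membered ring that runs O2, N9, C8, C3, C5 and closes back on O2, and it carries no formal charges. C5 is drawn as a stereocentre of one configuration.

The level is B3LYP-D3(BJ)/def2-SVP in the gas phase, for geometries and harmonic frequencies too; throughout this class two molecules become one; both reaction energies are differences between the separate, relaxed molecules of the two sides, product side less reactant side. For this step the calculation gives a reaction energy of -51.1 kcal/mol in electronic energy and of -47.3 kcal/mol with zero-point energy: its correction is +3.8 kcal/mol. Every vibration keeps some energy even at absolute zero, its zero-point energy; two molecules end as one, so free motion has turned into further vibrations, and the product side holds more zero-point energy. Whatever the class, over 22,029 computed steps in which two molecules become one, the largest with 28 non-hydrogen atoms, the corrections centre on a median of +4.5 kcal/mol, with four in five between +3.4 kcal/mol and +5.6 kcal/mol; where no class is known, add 4.5 kcal/mol to the electronic reaction energy and keep a margin of 1.1 kcal/mol. That count is mostly of cycloadditions, though, and a whole class of any kind can lie outside its margin. Set apart as this class, 1,539 counted steps show a median correction of +3.8 kcal/mol, with +3.0 kcal/mol to +4.6 kcal/mol for four in five; this step lies inside that range. To estimate the reaction energy with zero-point energy of a further step of this class, add 3.8 kcal/mol to its electronic reaction energy and allow 0.8 kcal/mol, as far as that range reaches from the median; such a margin covers the correction alone and says nothing of how accurate either reaction energy is. This step by the coarser rule: -46.6 kcal/mol, against -47.3 kcal/mol from the calculation, a gap of 0.7 kcal/mol, inside that rule's margin of 1.1 kcal/mol. The class's rule on this step: -51.1 kcal/mol plus 3.8 kcal/mol gives -47.3 kcal/mol, which is the computed value to the tenth; of the two the class's rule lands nearer. This step's electronic reaction energy is better taken from ωB97M-V/def2-TZVP, which on the same geometries gives -58.1 kcal/mol.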